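A: Start at the methyl group on the ring nitrogen of `CN1[CH2:5][CH:7]=[C:9](C(F)(F)F)[CH2:3]1`: that nitrogen is bonded to two methylene carbons, C5 and C3, and each of these carries a named hydrogen, H5 on C5 and H3 on C3.

B: What sits next to those two carbons?

A: C5 is bonded to C7, which bears one hydrogen, and C3 is bonded to C9, which bears the trifluoromethyl group. C7 and C9 share the one double bond of the ring.

B: So the two methylene ends differ.

A: They do: one has a neighbour with a hydrogen, the other a neighbour with the trifluoromethyl group. The ring has five atoms, and nitrogen is one of them.

B: And what comes out?

A: The products are `Cn1[cH:5][cH:7][c:9](C(F)(F)F)[cH:3]1` and `[H][H]`.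

B: Count the hydrogens for me.

A: The reactant has eight: three on the methyl group, two each on C5 and C3, one on C7. The ring product holds six, and the other two are H5 and H3. H5-C5 breaks, C3-H3 breaks, and H5-H3 forms. Each of C5 and C3 keeps one hydrogen.

B: Does anything change at the nitrogen as drawn?

A: Its three bonds stay: to the methyl group, to C5 and to C3. The trifluoromethyl group stays on C9.

B: And the carbon bonds of the ring?

A: C5-C7 rises to a double bond. C9-C3 rises to a double bond. C7-C9 drops to a single bond. The ring then holds two double bonds, and it stays closed.

B: How high is the barrier for this step?

A: No structure was relaxed in a solvent: each number there rests on single points at the gas-phase geometries and is set against the gas phase; energies are electronic, at B3LYP-D3(BJ)/def2-SVP, the barrier counted from the minimum at the reactant end of the path; 0.5 kcal/mol or less counts as about the same. The calculation finds a barrier of 45.8 kcal/mol in the gas phase.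

B: The conductor-like model lowers the barrier by 1.2 kcal/mol in acetonitrile and lowers it by 0.6 kcal/mol in toluene.

A: SMD lowers the barrier by 1.0 kcal/mol in acetonitrile and lowers it by 0.3 kcal/mol in toluene: the second counts as about the same as in the gas phase.

B: For each solvent the two continuum models, the conductor-like one and SMD, give barriers within 0.5 kcal/mol of each other.

A: The charges are IAO charges.

B: The named atoms are H5 and H3, their carbons C5 and C3, and the ring carbons C7 and C9: H5-C5 and C3-H3 break, H5-H3 forms, C5-C7 and C9-C3 rise to double bonds, and C7-C9 drops to a single bond.

A: Signs aside, the named atoms bear 0.22 e less charge at the transition state than at the reactant end of the path. In every 100 steps computed alike whose named atoms bear over 0.10 e less charge, signs aside, at the transition state, acetonitrile in the conductor-like model lowers the barrier in 31, raises it in 33 and leaves it about the same in 36: this step belongs to the 31 with the lower barrier; in SMD acetonitrile lowers this step's barrier.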